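`C=[C:2]([N:8](C)C)[CH:6](O)[C:5]#N`

The bonds to be made and broken lie among N8, C5, C6 and C2 in `C=[C:2]([N:8](C)C)[CH:6](O)[C:5]#N>>C=[C:2]=[CH:6]O.C[N:8](C)[C:5]#N`. A carbon-nitrogen bond forms, a carbon-carbon bond breaks, a carbon-nitrogen bond breaks and a carbon-carbon single bond becomes a double bond: this pattern the step shares with the other members of its class, steps that start from one molecule, all from two public data sets, all recomputed at one level. Of a structure only the changing bonds, and which of them have an atom in common, decide on membership; 10 non-hydrogen atoms is the largest member's size. The reactant is one open-chain molecule with a backbone of four carbons: a methylene end, C2, C6 and the cyano carbon C5. C2 is an alkene carbon: a double bond joins it to the methylene end, and single bonds join it to N8 and to C6. N8 is an amine nitrogen that carries two methyl groups besides C2. C6 is a saturated carbon with four neighbours: a hydroxyl oxygen, one hydrogen, C2 and C5. C5 is joined to its own nitrogen by a triple bond and to C6 by a single bond. N8 and C5 stand three bonds apart along the path through C2 and C6. In this step the N8-C5 bond forms, C6-C5 breaks, N8-C2 breaks, and C6-C2 rises to a double bond. At the saddle point the reacting atoms N8, C5, C6 and C2 form a ring of four atoms. Two molecules result. In the hydroxyallene `C=[C:2]=[CH:6]O`, C2 now has double bonds on both sides, to the methylene end and to C6. In dimethylcyanamide, `C[N:8](C)[C:5]#N`, N8 now bears the cyano carbon C5 in place of C2. The two barriers told here count from the minimum at the reactant end of the path; in this class one molecule passes through the saddle point; all at B3LYP-D3(BJ)/def2-SVP, geometries and harmonic frequencies too, as an ideal gas at 298.15 K and 1 atm. From electronic to Gibbs free energy a barrier adds three changes: zero-point energy, thermal enthalpy, and entropy times minus the temperature. This step's barrier is 81.9 kcal/mol in electronic energy and 79.1 kcal/mol in free energy: a correction of -2.8 kcal/mol. Four in five of 387 counted steps of the class show a correction from -3.4 kcal/mol to -0.8 kcal/mol, median -1.9 kcal/mol; this step's correction lies inside that range. For a further step of the class: its electronic barrier less 1.9 kcal/mol, margin 1.5 kcal/mol: enough in at least four of five counted steps. 81.9 kcal/mol less 1.9 kcal/mol leaves 80.0 kcal/mol; computed: 79.1 kcal/mol; the gap, 0.9 kcal/mol, lies inside the margin.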